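`C=C/[CH:4]=[N+:7](/C)[O-:1].COC[N:6]=[CH2:3]>>C=C[C@H:4]1[N:7](C)[O:1][CH2:3][N:6]1COC`

`CC(=O)/[CH:4]=[N+:7](/C)[O-:1].COC[N:6]=[CH2:3]>>COC[N:6]1[C@H:4](C(C)=O)[N:7](C)[O:1][CH2:3]1`

The pair shown is made of two reactions of a single class: from left to right as drawn, a 1,3-dipolar cycloaddition of a nitrone to an imine each time.

One group is all that separates the two: the vinyl member has a vinyl group where the acetyl member has an acetyl group. In each member the left-hand side holds two molecules. One is the nitrone, with a double bond C4-N7, and with a methyl group and O1 on N7; N7 carries the positive formal charge and O1 the negative one. The other is the imine, the same in both members, with a double bond N6-C3 and a methoxymethyl group on N6. The right-hand side of each member is one molecule with a ring of five atoms, running C4, N7, O1, C3, N6 and back to C4. Two bonds form, the same pair in both members: C4-N6 closes one side of the ring and O1-C3 the other. No bond breaks outright. C4-N7 drops to a single bond, N6-C3 drops to a single bond, and the formal charges on N7 and O1 are gone. The changed group sits directly on C4 on both sides, so it stands on an atom whose bonds change. On the left C4 is the double-bonded carbon of the nitrone; on the right C4 is the ring carbon between N6 and N7.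

Neither the kind of energy nor the level changes: each number is an electronic reaction energy at B3LYP-D3(BJ)/def2-SVP; either member's reaction energy is a difference between the separate, relaxed molecules of the two sides: right-hand side less left-hand side; lower means more negative or less positive, and a lower member is named only where the two differ by more than 1.0 kcal/mol; the four numbers rest on the structures optimised in the gas phase. In the gas phase, -17.4 kcal/mol is computed as the reaction energy of the vinyl member, -23.1 kcal/mol as that of the acetyl member; the difference comes to 5.7 kcal/mol, and the lower value belongs to the acetyl member. The vinyl member has a reaction energy of -12.7 kcal/mol in a conductor-like polarizable continuum model of acetonitrile, the acetyl member one of -18.7 kcal/mol: a difference of 6.0 kcal/mol, and the acetyl member lies lower. Subtracting the vinyl member's reaction energy from the acetyl member's gives the energy of a formal exchange: the acetyl member's reaction forwards, the vinyl member's backwards. From the gas phase to the conductor-like model of acetonitrile, +4.7 kcal/mol is the shift of the vinyl member's reaction energy and +4.4 kcal/mol that of the acetyl member's; that takes the difference from -5.7 kcal/mol to -6.0 kcal/mol: a change of 0.3 kcal/mol. From 44 reactions of this class 30 pairs were formed and counted: 0.4 kcal/mol is the median size of a difference's change, 4.7 kcal/mol that of a reaction energy's shift; in eight pairs out of ten the change is 0.8 kcal/mol or less; ranking is possible in the gas phase for 23 pairs: in the conductor-like model of acetonitrile the ranking comes out the same in 21, opposite in none, too close to call in 2; this pair was itself counted. In the case of one more pair from this class, the difference in the gas phase serves as the estimate in the conductor-like model of acetonitrile, to within 0.8 kcal/mol eight times out of ten; of the 23 ranked pairs the ranking survives in 21; for a single reaction energy the median shift is 4.7 kcal/mol, two times the difference's 0.4 kcal/mol or more; the accuracy of the continuum model is not what these counts test. The rule, applied to this pair, misses by 0.3 kcal/mol, within the 0.8 kcal/mol allowed; in the gas phase as in the conductor-like model of acetonitrile, the lower reaction energy belongs to the acetyl member.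

How often such an estimate holds was counted on some computed cases of the class; for further cases it may hold less often.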